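`[BH3-:7][NH3+:9].C1CC1[C:3](C1CC1)=[O:2]`

Start with the bonds you have to make and break. H9-O2 and H7-C3 form, H9-N9 and B7-H7 break. Here is the step as drawn: `[BH3-:7][NH3+:9].C1CC1[C:3](C1CC1)=[O:2]>>[BH2:7][NH2:9].C1CC1[CH:3](C1CC1)[OH:2]`. The step drawn here, read from left to right, is a transfer of two hydrogens from an amine borane to a carbonyl group.

Take the left side slowly. In `[BH3-:7][NH3+:9]`, boron B7 is bonded to nitrogen N9, B7 carries three hydrogens, and N9 carries three as well. Formal charges stand on both atoms, minus on B7 and plus on N9. Of those six hydrogens, H7 is the one on B7 and H9 is the one on N9, and these two are the ones that move. The other molecule, `[O:2]=[C:3](C1CC1)C1CC1`, holds two rings of three carbon atoms each. Both rings are bonded to C3, and C3 is double bonded to O2.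

Now the right side. H7 ends up on C3 and the former H9 on O2, which gives `[OH:2][CH:3](C1CC1)C1CC1`, and C3-O2 drops to a single bond. B7 and N9 keep two hydrogens each and stay bonded in `[BH2:7][NH2:9]`, with the formal charges gone. So H7 has to go from boron to carbon, and H9 from nitrogen to oxygen.

That is what has to happen. For the rest you need numbers. What follows is electronic energy at B3LYP-D3(BJ)/def2-SVP in the gas phase wherever nothing else is named, with each barrier counted from the complex of the two partners. And for the bonds, by bond order is meant the Wiberg bond order in the IAO basis, by charge the IAO charge.

Now walk along the path with your eye on H7 and H9. The path runs in one stage. Where does the transition state lie? The transition state comes at 39% of the stretch of the path in which the bonds change. Look there at the bonds to H7, on boron and on carbon, and at those to H9, on nitrogen and on oxygen. In the calculation, 39% into the stretch of the path in which the bonds change, the electronic energy at B3LYP-D3(BJ)/def2-SVP in the gas phase stands at 16.3 kcal/mol above the complex of the two partners; H9-O2 is 1.31 Å long (bond order 0.34), H7-C3 is 1.39 Å long (0.42), H9-N9 is 1.18 Å long (0.56), B7-H7 is 1.36 Å long (0.51).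

How high is that climb? The climb comes out as a 16.3 kcal/mol barrier in electronic energy above the complex of the two partners at B3LYP-D3(BJ)/def2-SVP in the gas phase. A second calculation gives a 19.1 kcal/mol barrier in electronic energy above the complex of the two partners at ωB97M-V/def2-TZVP//B3LYP-D3(BJ)/def2-SVP in the gas phase.

How far have the bonds come at that point? Judged by how far the bond changes have come at the transition state, 40% on average (under 40% early, over 60% late), the transition state is central; the per cent of the stretch says where it lies on the way, which is another measure.

Now take the bonds at H9 on their own. Do H9-N9 and H9-O2 change together or one after the other? Along the path H9-O2 and H9-N9 change together. And how do B7-H7 and H7-C3, the bonds at H7, stand at the transition state? B7-H7 and H7-C3 are about equally far along at the transition state.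

Go on along the path to the atoms that take up the hydrogens, C3 and O2. On the computed path, 76% into the stretch of the path in which the bonds change, the electronic energy at B3LYP-D3(BJ)/def2-SVP in the gas phase stands at 1.8 kcal/mol above the complex of the two partners; H9-O2 is 0.98 Å long (bond order 0.76), H7-C3 is 1.12 Å long (0.80), H9-N9 is 1.78 Å long (0.11), B7-H7 is 1.70 Å long (0.13). At 76% of that stretch the path is not yet at its end: the energy there lies 6.2 kcal/mol above the minimum at the product end of the path. For the whole step, the calculation gives a reaction energy of -4.4 kcal/mol in electronic energy between the minima at the two ends of the path at B3LYP-D3(BJ)/def2-SVP in the gas phase.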